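`C/[N:3]=[N+:1](\C)[N-:9]c1c(F)c(F)c(F)c(F)c1F.Cl[C:4]#[CH:5]>>C[N:3]1[N:1](C)[N:9](c2c(F)c(F)c(F)c(F)c2F)[C:4](Cl)=[CH:5]1`

`C/[N:3]=[N+:1](\C)[N-:9]c1ccccc1F.Cl[C:4]#[CH:5]>>C[N:3]1[N:1](C)[N:9](c2ccccc2F)[C:4](Cl)=[CH:5]1`

Read from left to right, both reactions drawn here are of one class: each is a 1,3-dipolar cycloaddition of an azimine to an alkyne.

The single change between the two structures is the ring on N9: a pentafluorophenyl group in the pentafluorophenyl member, a 2-fluorophenyl group in the 2-fluorophenyl member. The azimine is a chain of three nitrogens, N3, N1 and N9. N3 carries a methyl group and is joined to N1 by a double bond. N1, in the middle, carries a second methyl group and a formal positive charge. N9 carries the ring and a formal negative charge. The alkyne is the same small molecule in both members: C4 bears chlorine, C5 bears hydrogen, and a triple bond joins them.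

In both members, two bonds form: N3-C5 and N9-C4. N3-N1 drops to a single bond, and C5-C4 drops to a double bond.

The changed group sits directly on N9, an atom of the new bond N9-C4. In the pentafluorophenyl member, all five ring carbons other than the one bonded to N9 carry fluorine. In the 2-fluorophenyl member, one fluorine stands on the ring carbon next to the one bonded to N9, and the other four ring positions carry hydrogen.

Each product is a five-membered ring of N3, N1, N9, C4 and C5, uncharged as drawn, with methyl groups on N3 and N1, the fluorinated ring on N9, chlorine on C4 and hydrogen on C5.

The level B3LYP-D3(BJ)/def2-SVP and the gas phase apply to every barrier here; both kinds of energy are computed on one set of geometries, optimised at B3LYP-D3(BJ)/def2-SVP, with the harmonic frequencies from there; for either member a barrier is the height above the separated molecules; two barriers that lie 1.0 kcal/mol or less apart count as too close to call; 298.15 K and 1 atm, ideal gas, are the conditions of the free energies; at the saddle point the two molecules move as one: of two molecules' translation and rotation only one molecule's is left, and the free energy counts that loss where the electronic energy does not.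

In electronic energy, the pentafluorophenyl member has a barrier of 12.5 kcal/mol and the 2-fluorophenyl member one of 10.7 kcal/mol; the 2-fluorophenyl member's is the lower by 1.8 kcal/mol.

The barriers in free energy are 24.7 kcal/mol for the pentafluorophenyl member and 22.9 kcal/mol for the 2-fluorophenyl member; between the two lies a gap of 1.8 kcal/mol, the 2-fluorophenyl member being the lower.

Going from electronic energy to free energy, the barrier of the pentafluorophenyl member moves by +12.2 kcal/mol, that of the 2-fluorophenyl member by +12.2 kcal/mol: taken as the 2-fluorophenyl member's barrier less the pentafluorophenyl member's, the gap is -1.8 kcal/mol before the change and after, the same to the tenth.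

Taking the counted pairs of the class together, 532 pairs of 359 reactions, a barrier's move has a median size of 13.1 kcal/mol, a gap's move one of 0.5 kcal/mol, and eight of ten gaps move by no more than 1.0 kcal/mol; the order that is called in electronic energy, in 355 pairs, stands in free energy in 315, is turned round in 1 and is too close to call in 39; this pair is among those counted.

Where a further pair of the class comes in, what the gap is in electronic energy serves as the estimate in free energy, and eight of ten stay within 1.0 kcal/mol of that; the barriers themselves move at least twice as far: 13.1 kcal/mol in the median against 0.5 kcal/mol; none of these numbers says how accurate the harmonic treatment is.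

With 0.0 kcal/mol, the move of this pair's gap lies within the allowance of 1.0 kcal/mol; and the order stands: the lower barrier is the 2-fluorophenyl member's in electronic energy and in free energy.

How often such an estimate holds was counted on some computed cases of the class; for further cases it may hold less often.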